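Exam question: which bonds change in `COC[C:1](=[CH2:8])[CH2:3][O:5][C:9](OC)=[S:7]>>COC[C:1]([CH2:8][S:7][C:9](OC)=[O:5])=[CH2:3]`, and what does the calculation give for its barrier? S7-C8 has to form and O5-C3 has to break. As drawn, from left to right, this step is a concerted [3,3] rearrangement of an O-allylic thiono compound to the S-allylic thiolo compound. The reactant, `[CH2:8]=[C:1](COC)[CH2:3][O:5][C:9](=[S:7])OC`, is built on C1, a carbon that bears a methoxymethyl group, a double bond to the methylene carbon C8 and a single bond to the methylene carbon C3. C3 carries O5, and O5 links it to C9, a carbon with a double bond to the sulfur S7 and a methoxy group as its third substituent. C9-O5 rises to a double bond, and S7-C9 drops to a single bond. In the allyl part, C1-C8 drops to a single bond and C3-C1 rises to a double bond. The product, `[CH2:3]=[C:1](COC)[CH2:8][S:7][C:9](=[O:5])OC`, holds the new S7-C8 bond: C8 is now a methylene carbon between C1 and S7, C9 a carbonyl carbon, and C3 a terminal methylene on C1. At the saddle point the six atoms C1, C3, O5, C9, S7 and C8 form a ring with a chair shape. Geometries from B3LYP-D3(BJ)/def2-SVP; on them electronic energies in the gas phase, barriers from the reactant at its lowest located minimum. From B3LYP-D3(BJ)/def2-SVP to B3LYP-D3(BJ)/def2-TZVP this step's barrier goes from 25.3 kcal/mol to 24.8 kcal/mol: by -0.5 kcal/mol. Among the 201 steps of its class computed alike the median move is -1.4 kcal/mol; between -2.1 kcal/mol and -0.8 kcal/mol lie eight of ten: this step lies over the upper end of that span. For a next step computed alike expect the barrier at B3LYP-D3(BJ)/def2-TZVP within 0.7 kcal/mol of its barrier at B3LYP-D3(BJ)/def2-SVP plus the class's median: in the class itself that held for eight of ten or more of the steps. If nothing is added, this step's barrier at B3LYP-D3(BJ)/def2-SVP is 0.5 kcal/mol off the one at B3LYP-D3(BJ)/def2-TZVP; with the median added the sum reads 23.9 kcal/mol and misses by 0.9 kcal/mol: outside the allowance; for this one step adding the median widens the miss. None of the 201 steps counted is this step.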